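`[CH:7]#[N+:8][O-:6].CC[C:1](C)=[S:4]>>CC[C@@:1]1(C)[O:6][N:8]=[CH:7][S:4]1`

`[CH:7]#[N+:8][O-:6].C[C:1](C)=[S:4]>>C[C:1]1(C)[O:6][N:8]=[CH:7][S:4]1`

The two reactions shown share their class: either one, taken from left to right as drawn, is a 1,3-dipolar cycloaddition of a nitrile oxide to a thiocarbonyl group.

Same in both: the left-hand side holds the nitrile oxide, with the chain C7, N8, O6, beside a thiocarbonyl partner whose double bond joins C1 and S4. The right-hand side of each is one molecule, a five-membered ring running C1, O6, N8, C7, S4. New on the right: C7-S4 forms and O6-C1 forms. Gone from the left: the double bond S4-C1 drops to a single bond, and the triple bond C7-N8 drops to a double bond. The one changed group: an ethyl group in the ethyl member, a methyl group in the methyl member. On both sides it stands directly on C1, an atom whose bonds change: on the left that is the thiocarbonyl carbon, on the right the ring carbon between O6 and S4.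

A reaction energy is, for both members, the difference between the separate, relaxed molecules of the two sides, left-hand side subtracted from right-hand side; in the solvent model no structure is relaxed again: reactants and products stand as optimised in the gas phase; the level B3LYP-D3(BJ)/def2-SVP and electronic energy are common to the four reaction energies; reaction energies are ranked with their signs, the more negative being the lower, and not ranked at 1.0 kcal/mol or less apart.

In the gas phase, -42.2 kcal/mol is computed as the reaction energy of the ethyl member, -40.7 kcal/mol as that of the methyl member: the ethyl member is lower in reaction energy by 1.5 kcal/mol.

For the reaction energy in a conductor-like polarizable continuum model of toluene the calculation returns -41.0 kcal/mol for the ethyl member and -39.6 kcal/mol for the methyl member, so that the ethyl member lies 1.4 kcal/mol lower.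

The methyl member's reaction energy less the ethyl member's equals the energy of an exchange on paper, in which the methyl member's reaction runs forwards and the ethyl member's backwards.

The step from the gas phase to the conductor-like model of toluene changes the reaction energy of the ethyl member by +1.2 kcal/mol and that of the methyl member by +1.1 kcal/mol; the difference between the two changes by 0.1 kcal/mol, from +1.5 kcal/mol to +1.4 kcal/mol.

In this class, where 83 pairs of 59 reactions are counted, one reaction energy shifts by 1.0 kcal/mol and a pair's difference by 0.1 kcal/mol (median sizes); in eight pairs out of ten the difference changes by 0.5 kcal/mol at most; ranking is possible in the gas phase for 55 pairs: in the conductor-like model of toluene the ranking comes out the same in 53, opposite in none, too close to call in 2; this pair is one of the pairs counted for the class.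

If a further pair from the class is to be judged, the difference in the gas phase is kept as the estimate in the conductor-like model of toluene, with 0.5 kcal/mol either way covering eight cases out of ten; in 53 of the 55 ranked pairs the lower member stays the same; a difference changes by 0.1 kcal/mol in the median, a reaction energy on its own shifts by 1.0 kcal/mol: at least twice as much; whether the continuum model is right in itself, these counts do not say.

For this pair the rule is off by 0.1 kcal/mol, a miss within the 0.5 kcal/mol that covers eight pairs in ten; the ranking is the same both times: the ethyl member lies lower in the gas phase and in the conductor-like model of toluene.

How often such an estimate holds was counted on some computed cases of the class; for further cases it may hold less often.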